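Let us start with what sits on the board, before we ask anything of it. On the left we draw `CC(=O)[N-:5][N+:2](C)=[CH2:7]`. N5 bears the acetyl group and the formal negative charge. Its neighbour N2 bears a methyl group and the formal positive charge, and N2 is double-bonded to C7, a methylene end with nothing on it but its two hydrogens. On the right we draw `Fc1ccc([C:6]#[CH:9])cc1`. C6 bears the para-fluorophenyl ring directly, and C9 is the terminal alkyne carbon with its one hydrogen. C6 and C9 share the triple bond.

So each molecule offers two ends, C7 and N5 on one side and C6 and C9 on the other, and two pairings are open to us. We write one of them out in full: `CC(=O)[N-:5][N+:2](C)=[CH2:7].Fc1ccc([C:6]#[CH:9])cc1>>CC(=O)[N:5]1[N:2](C)[CH2:7][C:6](c2ccc(F)cc2)=[CH:9]1`. In this substituted carbon at carbon path, C7-C6 and N5-C9 form, and the product is `CC(=O)N1C=C(c2ccc(F)cc2)CN1C`. The other pairing is `CC(=O)[N-:5][N+:2](C)=[CH2:7].Fc1ccc([C:6]#[CH:9])cc1>>CC(=O)[N:5]1[N:2](C)[CH2:7][CH:9]=[C:6]1c1ccc(F)cc1`. In this substituted carbon at nitrogen path, C7-C9 and N5-C6 form, and the product is `CC(=O)[N:5]1[C:6](c2ccc(F)cc2)=[CH:9][CH2:7][N:2]1C`. Each product is a five-membered ring. On both paths C7-N2 drops to a single bond, C6-C9 drops to a double bond, N5 and N2 stay joined, and the acetyl group stays on N5. The difference lies in the ring carbon that bears the aryl group: it is bonded to C7 in one product and to N5 in the other.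

What should we anticipate from the drawings alone? From the structures, one would expect the two ends of the dipole to be unlike. The forecaster reasoned that N5 would be the nucleophilic end and that C7 would be the electrophilic end. It reasoned that the aryl ring would polarise the triple bond and that C9 would be the carbon a nucleophile attacks most readily. The forecaster argued that C6 would be the site best able to stabilise developing charge next to the ring. The forecaster thought that joining N5 to C9 would place that charge beside the ring and would also bond C6 to the unsubstituted methylene carbon C7. The forecaster reasoned that the rival pairing would invert this electronic match and that the aryl ring and the acetyl group would press on one another. The forecaster expected that the substituted carbon at carbon path would have the lower barrier and that the gap between the two barriers would be clear.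

Here the level is ωB97M-V/def2-TZVP//B3LYP-D3(BJ)/def2-SVP in the gas phase, energies are told in electronic energy and a barrier is measured from the separated molecules, save where something else is named. The blind forecast that the substituted carbon at carbon path would have the lower barrier does not hold: the barrier in electronic energy above the separated molecules at ωB97M-V/def2-TZVP//B3LYP-D3(BJ)/def2-SVP in the gas phase on the substituted carbon at nitrogen path, 12.4 kcal/mol, is lower than that on the substituted carbon at carbon path, 13.6 kcal/mol. On the size of the gap, the blind forecast of 2.0 kcal/mol for the gap by which the substituted carbon at carbon path would lie below the other, both barriers taken in electronic energy above the separated molecules at ωB97M-V/def2-TZVP//B3LYP-D3(BJ)/def2-SVP in the gas phase, came out 3.2 kcal/mol too large.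

With those two barriers on the board, we go back and look at the saddle points themselves, one pairing at a time. As for the quantities we read there, the charges are IAO charges and the bond orders are of Wiberg's kind, in the IAO basis, at B3LYP-D3(BJ)/def2-SVP. Take the pairing of C6 with C7 and N5 with C9: the optimised structure has 2.34 Å for C7-C6 and 2.16 Å for N5-C9 at the transition state of the substituted carbon at carbon path. N5-C9 and C7-C6 are about equally far along at the transition state of the substituted carbon at carbon path. Now the pairing of C6 with N5 and C9 with C7: the saddle point here shows 2.14 Å for C7-C9 and 2.57 Å for N5-C6 at the transition state of the substituted carbon at nitrogen path. At the transition state of the substituted carbon at nitrogen path, C7-C9 is further along than N5-C6. Where does each saddle point stand along its path? The transition state is early in both paths.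

We write the two heights as one difference on the board, and the barrier in electronic energy above the separated molecules at ωB97M-V/def2-TZVP//B3LYP-D3(BJ)/def2-SVP in the gas phase of the substituted carbon at nitrogen path lies 1.2 kcal/mol below that of the substituted carbon at carbon path. The substituted carbon at nitrogen path is favoured over the substituted carbon at carbon path, of the paths computed. We can also read the heights at the level of the geometries, where the barrier in electronic energy above the separated molecules at B3LYP-D3(BJ)/def2-SVP in the gas phase on the substituted carbon at carbon path, 8.5 kcal/mol, is higher than that on the substituted carbon at nitrogen path, 5.9 kcal/mol.

How do the two products compare? The reaction energy in electronic energy between the separate, relaxed molecules of the two sides at ωB97M-V/def2-TZVP//B3LYP-D3(BJ)/def2-SVP in the gas phase on the substituted carbon at carbon path, -63.6 kcal/mol, is lower than that on the substituted carbon at nitrogen path, -61.9 kcal/mol.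

That leaves the charges at the two saddle points, atom by atom. At the methylene end, the charge on C7 at the transition state of the substituted carbon at carbon path, -0.15 e, and that at the transition state of the substituted carbon at nitrogen path, -0.15 e, are about the same. At the acetyl-bearing nitrogen, the charge on N5 at the transition state of the substituted carbon at carbon path, -0.29 e, is more positive than that at the transition state of the substituted carbon at nitrogen path, -0.35 e. Does the charge on N5 at the transition state go along with the barrier here?

In this pair the lower barrier in electronic energy above the separated molecules at ωB97M-V/def2-TZVP//B3LYP-D3(BJ)/def2-SVP in the gas phase goes with the more negative charge on N5 at the transition state.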